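`N#Cc1ccc([C:8]#[N+:1][CH2-:7])cc1.CN(C)[C:3]#[N:9]`

Two bonds have to be made here, C8-C3 and C7-N9, and the drawing shows no bond that has to be broken outright. The reaction as drawn is `N#Cc1ccc([C:8]#[N+:1][CH2-:7])cc1.CN(C)[C:3]#[N:9]>>CN(C)[C:3]1=[N:9][CH2:7][N:1]=[C:8]1c1ccc(C#N)cc1`. The step drawn here, read from left to right, is a 1,3-dipolar cycloaddition of a nitrile ylide to a cyano group.

On the left, the ylide partner holds a short chain of three atoms: C8, N1 and C7. C8 carries the benzene ring, N1 holds the formal plus charge, and C7 is a methylene end with the formal minus charge. The benzene ring has a second cyano group in the para position, and that group looks the same on both sides of the arrow. The other partner is a dimethylamino group on a cyano group, with C3 as the cyano carbon and N9 as the cyano nitrogen.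

Reading across the arrow, C8 ends up bonded to C3, C7 ends up bonded to N9, and C3-N9 and N1-C8 are each a triple bond on the left and a double bond on the right. The dimethylamino group stays on C3 and the benzene ring stays on C8. Every atom of both partners is still there on the right, so nothing is lost as a by-product: one molecule simply adds to the other. The product holds a five-membered ring with two nitrogens in it. That ring runs through C3, N9, C7, N1 and C8, and back to C3.

For the numbers that come next, the level is B3LYP-D3(BJ)/def2-SVP in the gas phase, the energies are given in electronic energy and a barrier is counted from the complex of the two partners, unless something else is named. For the bonds, the charges are IAO charges and the bond orders are of Wiberg's kind, in the IAO basis.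

The atoms to watch are C8 and C3 on one side of the new ring, and C7 and N9 on the other. In the calculation, at 24% of the stretch of the path in which the bonds change, the electronic energy at B3LYP-D3(BJ)/def2-SVP in the gas phase is 15.1 kcal/mol above the complex of the two partners, with C8-C3 at 2.32 Å (bond order 0.19), C7-N9 at 2.59 Å (0.12).

Where does the transition state lie? 34% of the stretch of the path in which the bonds change lies before the transition state. How far have the two forming bonds moved there? The two forming bonds have made 23% of their change in bond order at the transition state, on average: by that measure (under 40% early, over 60% late) it is early; where it lies on the way, in per cent of the stretch, is another measure. How high is that top of the path? The calculation gives a 16.0 kcal/mol barrier above the complex of the two partners, in electronic energy at B3LYP-D3(BJ)/def2-SVP in the gas phase, and next to it a 16.1 kcal/mol barrier above the complex of the two partners, in electronic energy at ωB97M-V/def2-TZVP//B3LYP-D3(BJ)/def2-SVP in the gas phase. The path has a single stage.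

Back to the same pairs of atoms, C8 with C3 and C7 with N9, beyond the transition state: at 75% of the stretch of the path in which the bonds change, the electronic energy at B3LYP-D3(BJ)/def2-SVP in the gas phase is 13.6 kcal/mol below the complex of the two partners, with C8-C3 at 1.75 Å (bond order 0.82), C7-N9 at 1.92 Å (0.76). From the point at 75% of that stretch the energy has 43.9 kcal/mol yet to fall to the minimum at the product end of the path. The step has a reaction energy of -57.5 kcal/mol between the minima at the two ends of the path, in electronic energy at B3LYP-D3(BJ)/def2-SVP in the gas phase.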